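In `CC[C:2](C)=[C:8]=O` the terminal carbon C2 bears an ethyl group and a methyl group, and a double bond joins it to C8, the central carbon of this ketene, which holds its oxygen atom by a further double bond. In `O=[C:5]=[CH:7]Br` the terminal carbon C7 bears a bromine atom and a hydrogen atom, and a double bond joins it to C5, the central carbon of this ketene, likewise doubly bonded to oxygen. The step as drawn is `CC[C:2](C)=[C:8]=O.O=[C:5]=[CH:7]Br>>CC[C@@:2]1(C)[C:8](=O)[C@@H:7](Br)[C:5]1=O`. As drawn, from left to right, this step is a [2+2] cycloaddition of two ketenes to a cyclobutane-1,3-dione. Each molecule thus brings a substituted terminal carbon and an oxygen-bearing central carbon, and each new bond links a carbon of the one kind to a carbon of the other. C2-C5 forms between the carbon with the ethyl and methyl groups and the central carbon of the bromine-bearing ketene. C8-C7 forms between the central carbon of the ethyl- and methyl-bearing ketene and the carbon with the bromine atom. In the same step C2-C8 drops to a single bond, and C7-C5 drops to a single bond. C8 and C5 each keep their oxygen atom as a carbonyl group. The product holds a new ring of four carbon atoms, with C2 and C7 each bonded to both C8 and C5; C2 is now a quaternary ring carbon bearing the ethyl and methyl groups, and C7 a ring carbon bearing bromine and hydrogen. C2 and C7 are both stereocentres, each drawn with a defined configuration. Geometries from B3LYP-D3(BJ)/def2-SVP; on them electronic energies in the gas phase, barriers from the separated molecules. Between B3LYP-D3(BJ)/def2-SVP and B3LYP-D3(BJ)/def2-TZVP this step's barrier moves by +3.1 kcal/mol: from 4.5 kcal/mol to 7.6 kcal/mol. Its class, 99 steps computed alike, has a median of +3.0 kcal/mol for that change, with eight of ten from +1.7 kcal/mol to +4.0 kcal/mol: this step lies inside that span. In eight of ten or more of these steps the class's median, added to the barrier at B3LYP-D3(BJ)/def2-SVP, gave the barrier at B3LYP-D3(BJ)/def2-TZVP to within 1.3 kcal/mol: on a next step of the class computed alike allow for that much. Tried on this step: 7.5 kcal/mol expected, 7.6 kcal/mol found at B3LYP-D3(BJ)/def2-TZVP: off by 0.1 kcal/mol, inside the allowance.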